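`CO[C@H]1[C@H](C=O)[C@@:9]2(C)[N:8]=[N:1][C@@H:3]1[N:6]=[N:5]2`

In the bicyclic reactant, C9 carries a methyl group and its carbon neighbour in the ring carries a formyl group, while C3 carries a hydrogen atom and its carbon neighbour carries a methoxy group. C9 and C3 are the two bridgeheads. Three bridges of two atoms span them: N1 and N8, N5 and N6, and the two substituted carbons. The formyl and methoxy groups thus stand next to the bridgeheads, on neither of the nitrogen bridges. The step as drawn is `CO[C@H]1[C@H](C=O)[C@@:9]2(C)[N:8]=[N:1][C@@H:3]1[N:6]=[N:5]2>>CO[C@H]1[C@H](C=O)[C:9](C)=[N:8][N:1]=[CH:3]1.[N:6]#[N:5]`. The step drawn here, read from left to right, is a retro-Diels-Alder loss of dinitrogen from the bicyclic adduct of an azine and an alkene.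

Setting the two sides against each other, two bonds break, C9-N5 and N6-C3, and the atoms N5 and N6 leave as dinitrogen, with N5-N6 rising to a triple bond. In the six-membered ring that stays, C9-N8 rises to a double bond, C3-N1 rises to a double bond and N1-N8 drops to a single bond.

The saddle point and the minima on both sides were optimised at B3LYP-D3(BJ)/def2-SVP in the gas phase, and every other level named here is a single point on those structures. How high is the saddle point, and what does each of the other levels give for it? Energies are given in electronic energy at B3LYP-D3(BJ)/def2-SVP in the gas phase, unless something else is named, and a barrier is counted from the reactant at its lowest located minimum. The calculation finds a 9.5 kcal/mol barrier at B3LYP-D3(BJ)/def2-SVP in the gas phase, in electronic energy, above the reactant at its lowest located minimum. The single point that shares the functional of the geometry's level has a 9.4 kcal/mol barrier at B3LYP-D3(BJ)/6-31G(d)//B3LYP-D3(BJ)/def2-SVP in the gas phase, in electronic energy, above the reactant at its lowest located minimum. On that same basis set, the next functional gives a 12.2 kcal/mol barrier at M06-2X/6-31G(d)//B3LYP-D3(BJ)/def2-SVP in the gas phase, in electronic energy, above the reactant at its lowest located minimum. The last single point uses the basis set of the geometry's level and has a 13.0 kcal/mol barrier at PBE0-D3(BJ)/def2-SVP//B3LYP-D3(BJ)/def2-SVP in the gas phase, in electronic energy, above the reactant at its lowest located minimum.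

What separates the two sides of the step, with `CO[C@@H]1[C@H]2N=N[C@](C)(N=N2)[C@H]1C=O` on one and `CO[C@@H]1C=NN=C(C)[C@H]1C=O` and `N#N` on the other? The geometry's level yields a reaction energy of -32.2 kcal/mol at B3LYP-D3(BJ)/def2-SVP in the gas phase, in electronic energy, between the separate, relaxed molecules of the two sides. The single point sharing its functional has a reaction energy of -30.5 kcal/mol at B3LYP-D3(BJ)/6-31G(d)//B3LYP-D3(BJ)/def2-SVP in the gas phase, in electronic energy, between the separate, relaxed molecules of the two sides. The next functional gives a reaction energy of -32.4 kcal/mol at M06-2X/6-31G(d)//B3LYP-D3(BJ)/def2-SVP in the gas phase, in electronic energy, between the separate, relaxed molecules of the two sides. The last single point has a reaction energy of -24.1 kcal/mol at PBE0-D3(BJ)/def2-SVP//B3LYP-D3(BJ)/def2-SVP in the gas phase, in electronic energy, between the separate, relaxed molecules of the two sides.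

How far does each barrier stand from the one at the geometry's own level? Taking the basis set alone, set against B3LYP-D3(BJ)/def2-SVP, B3LYP-D3(BJ)/6-31G(d)//B3LYP-D3(BJ)/def2-SVP moves the barrier, counted from the reactant at its lowest located minimum, by 0.1 kcal/mol, which counts as about the same, both in electronic energy in the gas phase. For the level that differs in both functional and basis set, set against B3LYP-D3(BJ)/def2-SVP, M06-2X/6-31G(d)//B3LYP-D3(BJ)/def2-SVP raises the barrier, counted from the reactant at its lowest located minimum, by 2.7 kcal/mol, both in electronic energy in the gas phase. For the level that keeps the basis set and differs in the functional, set against B3LYP-D3(BJ)/def2-SVP, PBE0-D3(BJ)/def2-SVP//B3LYP-D3(BJ)/def2-SVP raises the barrier, counted from the reactant at its lowest located minimum, by 3.5 kcal/mol, both in electronic energy in the gas phase.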